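The question is how high the barrier of the step `c1cccc2c1cccc2Oc1cc2c(c[c:1]1[Cl:3])n(C)c(C(F)(F)F)n2.c1n[n-:5]cc1>>c1cc(c2ccccc2c1)Oc1cc2nc(C(F)(F)F)n(c2c[c:1]1-[n:5]1nccc1)C.[Cl-:3]` lies and how long C1-N5 and C1-Cl3 are at its transition state.

The forecaster saw the structures and the bonds that change, and it saw no number of the calculation.

As drawn, the step is an attack of an anion at an aromatic carbon that carries a halogen.

The substrate `c12c(n(C)c(n2)C(F)(F)F)c[c:1]([Cl:3])c(Oc2cccc3ccccc23)c1` carries Cl3 on C1, and an aryloxy group with a naphthyl ring stands on the neighbouring ring carbon. The pyrazolide `c1[n-:5]ncc1` bears its negative charge on N5 as drawn. C1-N5 forms and C1-Cl3 breaks. The products are `c1cc2c(cccc2Oc2cc3c(cc2-n2cccn2)n(c(C(F)(F)F)n3)C)cc1` and `[Cl-]`.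

The forecaster judged chloride a modest leaving group. It reasoned that C1 had no nitro-type acceptor ortho or para to it. The forecaster thought the fused imidazole ring with its trifluoromethyl group would help mainly through induction. It judged the activation of the ring real but moderate. The aryloxy oxygen should help a little by induction, but its lone pairs should donate into the ring. The forecaster expected a single concerted displacement. It thought the pyrazolide a fairly stabilised and weakly basic anion. The forecaster reasoned that its delocalised charge would have to localise partly on the ring. It concluded with one figure for the barrier. The forecaster inferred that a poorly activated ring and a concerted displacement would imply a fairly late transition state. It expected C1-N5 to be nearly formed there. It expected C1-Cl3 to be stretched clearly beyond its normal length.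

The neural network potential OrbMol v2 gave the energies and geometries. The zero is the partners' complex, with gas-phase electronic energy, unless noted.

For the height of the step, the calculation gives a barrier of 25.3 kcal/mol. The blind guess of 23.0 kcal/mol for the barrier ended up 2.3 kcal/mol too low. The step as drawn comes with a -24.2 kcal/mol reaction energy, between the two end minima, the products lying together as one complex. The barrier belongs to one starting conformer.

Now the structure of the saddle point. The charges and the Wiberg bond orders are those of GFN2-xTB. The substrate has taken up charge at the transition state, and the pyrazolide has given up charge at the transition state.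

For the new bond, the optimised saddle point shows C1-N5 at 1.89 Å at the saddle point. The guess of 1.80 Å for C1-N5 lay 0.09 Å too short. The same structure carries a bond order of 0.46 for C1-N5. The product side has a C1-N5 distance of 1.41 Å in the path's last minimum.

On the side of the leaving atom, the reactant side has C1-Cl3 of length 1.74 Å at the start of the path. The transition state carries a bond order of 0.89 for C1-Cl3 at the saddle point and a C1-Cl3 distance of 1.80 Å at the transition state. The guess of 2.10 Å for C1-Cl3 was 0.30 Å too long. The potential stands in for ωB97M-V in def2-TZVPD. To match DFT on steps of this kind, the energy of the saddle point was lowered by three tenths of a kcal/mol.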